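Which bonds have to be made and which broken in `C=[C:5]1[O:1][C:6](=O)[C@@:2]1(C)COC(C)=O>>C=[C:5]=[O:1].CC(=O)OC[C:2](C)=[C:6]=O`? C2-C5 and C6-O1 break. No two atoms that stand apart on the left are bonded on the right. The new bonding on the product side lies in two bonds already present: C2-C6 rises to a double bond, and O1-C5 rises to a double bond.

As drawn, from left to right, this step is a [2+2] cycloreversion of a 4-alkylidene beta-lactone to two ketenes.

What is the molecule on the left? It is a lactone with a four-membered ring, and a double bond leads out of the ring to a methylene end. That methylene end sits on C5. O1 is the ring oxygen, and C6 is the carbonyl carbon of the lactone. C2 is a quaternary stereocentre and carries a methyl group and an acetoxymethyl group.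

What stands on the right? There are two ketenes. One is the parent ketene `C=[C:5]=[O:1]`, built from the methylene end, C5 and O1: the former ring oxygen is now its ketene oxygen, and C5 is its central carbon. The other is `CC(=O)OC[C:2](C)=[C:6]=O`, built from C2, C6 and the carbonyl oxygen of the lactone, with C6 as its central carbon.

What becomes of the stereocentre? C2 is a doubly bonded carbon on the right, and the drawing of that ketene has no stereocentre.

The two reaction energies told here are taken between the separate, relaxed molecules of the two sides, as the product side's energy less the reactant side's; in this class one molecule becomes two; geometries, harmonic frequencies and energies are all computed at B3LYP-D3(BJ)/def2-SVP in the gas phase; free energies are for ideal gases at 298.15 K, each species at 1 atm.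

The correction of this step is -17.5 kcal/mol: its reaction energy is 29.8 kcal/mol in electronic energy and 12.3 kcal/mol in free energy.

The entropy term alone comes to -14.3 kcal/mol: two molecules move and turn freely where one did, and what was vibration is now free motion; zero-point energy and thermal enthalpy make up the other -3.2 kcal/mol of the correction.

Leaving the class aside and counting all 8,144 computed steps in which one molecule becomes two, none larger than 24 non-hydrogen atoms, -15.1 kcal/mol is the median correction, and from -17.1 kcal/mol to -13.3 kcal/mol lie four in five; where no class is known, take 15.1 kcal/mol off the electronic reaction energy and keep a margin of 2.0 kcal/mol. That margin comes from the steps counted, most of which lose a small molecule, and does not hold for every class: many steps that split a molecule take off about 18 kcal/mol.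

-17.2 kcal/mol is the median correction of 54 counted steps of this one class; four in five of them lie from -17.7 kcal/mol to -16.9 kcal/mol; this step's own correction lies inside that range.

The finer rule puts the reaction energy in free energy of a further step of the class at its electronic reaction energy less 17.2 kcal/mol, margin 0.5 kcal/mol (how far that range reaches from its median); it is the correction's spread that the margin measures: how accurate the reaction energy is at this level is another matter.

For this step the coarser estimate is 14.7 kcal/mol, the computed value 12.3 kcal/mol: 2.4 kcal/mol away, outside the coarser rule's margin of 2.0 kcal/mol.

The class's rule on this step: 29.8 kcal/mol less 17.2 kcal/mol gives 12.6 kcal/mol, 0.3 kcal/mol from the computed 12.3 kcal/mol, inside the class's margin of 0.5 kcal/mol; here the class's rule comes nearer.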